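The forecaster could see the structures, the bonds that change, the level and the medium, but it could see no number of the calculation. The step, drawn with its labels, is `N#C[C@H:9]1[C:3](=O)[CH:1]=[C:5]1c1ccoc1>>N#C/[CH:9]=[C:5](/c1ccoc1)[CH:1]=[C:3]=O`. The reactant holds a four-membered carbon ring with one double bond and one carbonyl group in it. C3 carries the carbonyl oxygen, C9 carries the cyano group and a hydrogen, C5 carries the furan ring, and C1 carries a hydrogen. C3-C9 breaks. C3-C1 rises to a double bond, C5-C9 rises to a double bond, and C1-C5 drops to a single bond. In the product C3 stands between C1 and the oxygen, and the cyano group and the furan ring remain on their carbons in an open chain. As drawn, from left to right, this step is an electrocyclic ring opening of a cyclobutenone to a vinylketene.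

From these structures the forecaster reasoned toward three things: the height of the barrier, the stretch of C3-C9 and the position of the transition state. The forecaster reasoned that opening the four-membered ring would supply the main driving force. It reasoned that the cyano group on C9 would delocalize the electron density developing at that carbon in the transition state. It reasoned that the furyl group on C5 would stabilise the developing diene through conjugation. These two effects should lower the barrier relative to an unsubstituted cyclobutenone. The forecaster expected a barrier all the same, since the conrotatory twist would have to move the cyano group while the ring bond was still largely intact; it mistakenly took this motion to be outward, whereas the drawn product, with the cyano group cis to C1, requires an inward turn. The forecaster concluded with one figure for the free-energy barrier. For the geometry it expected C3-C9 to be stretched beyond a single bond and still short of severed, with the ring partly twisted. It reasoned that such a distance would lie roughly midway along the coordinate; it judged the transition state to be central.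

The calculation then locates the saddle point of this step, with a single imaginary frequency of 477i cm-1. How high does it stand? In what comes next, barriers are counted from the minimum at the reactant end of the path; unless something else is named they are given in free energy (harmonic, 1 M), in the gas phase, at ωB97M-V/def2-TZVP//B3LYP-D3(BJ)/def2-SVP. The ring opening has a barrier in free energy (harmonic, 1 M) above the minimum at the reactant end of the path at ωB97M-V/def2-TZVP//B3LYP-D3(BJ)/def2-SVP in the gas phase that comes to 22.7 kcal/mol. The blind forecast of 27.0 kcal/mol for the barrier in free energy (harmonic, 1 M) above the minimum at the reactant end of the path at ωB97M-V/def2-TZVP//B3LYP-D3(BJ)/def2-SVP in the gas phase lies 4.3 kcal/mol over the calculated value. The step as a whole carries a -3.7 kcal/mol reaction energy in free energy (harmonic, 1 M) between the minima at the two ends of the path at ωB97M-V/def2-TZVP//B3LYP-D3(BJ)/def2-SVP in the gas phase.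

Turning to the bond that breaks, the optimised structures have C3-C9 measuring 1.60 Å at the reactant end of the path and C3-C9 measuring 2.18 Å at the transition state. On this distance, the forecast of 2.12 Å for C3-C9 is 0.06 Å shorter than the calculated value and counts as a hit.

In the electronic description, bond orders are Wiberg bond orders in the IAO basis and charges are IAO charges, at B3LYP-D3(BJ)/def2-SVP. The charges on the two atoms of the breaking bond come next: C3 with a charge of 0.38 e at the reactant end of the path, then C3 with a charge of 0.44 e at the transition state. On the other side stand C9 with a charge of -0.21 e at the reactant end of the path and C9 with a charge of -0.30 e at the transition state.

How far have the four bonds moved at the saddle point? The calculation shows C3-C9 with a bond order of 0.36 and C3-C1 with a bond order of 1.31. Beside them stand C5-C9 with a bond order of 1.18 and C1-C5 with a bond order of 1.40. C3-C9 stands at 62% of its change in bond order. Along the path the bonds change in one stage. The blind forecast that the transition state would be central does not hold: the saddle point is late.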